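For the step `COC(=O)[N:5]=[N+:7]=[N-:6].COC(OC)[C:4]#[C:2]C>>COC(=O)[n:5]1[n:7][n:6][c:4](C(OC)OC)[c:2]1C`, how high is the barrier, how long are the two forming bonds at the transition state, and where on the path does that transition state lie?

The forecaster could see the structures, the bonds that change, the level and the medium, and it could see no number of the calculation. The step drawn here, read from left to right, is a 1,3-dipolar cycloaddition of an azide to an alkyne. Partner A is `COC(=O)[N:5]=[N+:7]=[N-:6]`, which bears N5, N6 and N7, and partner B is `C[C:2]#[C:4]C(OC)OC`, which bears C2 and C4. In the drawing, the azide chain runs N5, N7, N6, with a formal positive charge on N7 and a formal negative charge on N6. N5 carries the ester group. C2 and C4 are the two ends of the triple bond of partner B. C2 carries a methyl group, and C4 carries the acetal carbon with its two methoxy groups. Two bonds form, N5-C2 and N6-C4, and they close a five-membered ring of N5, N7, N6, C4 and C2.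

The forecaster reasoned that the ester group would pull electron density out of the azide. It expected that pull to lower the accepting orbital of the azide and to make N6 the more electrophilic end of the dipole. The forecaster judged the acetal carbon mildly withdrawing, and it concluded that C4 would be the slightly poorer donor and C2 the slightly better one, which is probably the wrong way round, since the methyl and acetal groups both tend to polarise the triple bond towards C4. The forecaster argued that the electronic bias would be modest. It expected a barrier typical of an activated azide with an unstrained internal alkyne. At the transition state N6-C4 should be the shorter of the two new bonds, and N5-C2 should be the longer. The forecaster reasoned that both would stay far from their final ring values. It expected a strongly exothermic step as well, and it concluded that the transition state would be early.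

The geometry of the saddle point comes next. The optimised structure has N5-C2 measuring 2.27 Å at the transition state. The forecast of 2.30 Å for N5-C2 proved 0.03 Å too long, which counts as a hit. In the same structure the calculation has N6-C4 measuring 2.11 Å. The forecast of 2.15 Å for N6-C4 proved 0.04 Å too long, which counts as a hit. At the other end of the path the ring holds N5-C2 measuring 1.38 Å at the product end of the path and N6-C4 measuring 1.37 Å. The path has a single stage.

The electronic structure of the saddle point is the next question. By bond order is meant the Wiberg bond order in the IAO basis, by charge the IAO charge, at B3LYP-D3(BJ)/def2-SVP. In these terms the new bonds show a bond order of 0.22 for N5-C2 at the transition state and a bond order of 0.32 for N6-C4. The bonds within the two partners show a bond order of 1.37 for N5-N7, a bond order of 2.16 for N7-N6 and a bond order of 2.46 for C2-C4. Counted along the path, N5-C2 stands at 19% of its change in bond order, and N6-C4 stands at 25% of its change in bond order. On average the two forming bonds stand at 22% of their change in bond order. The blind forecast that the transition state would be early holds: the saddle point is early.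

Which way does charge pass between the partners? Partner A offers the HOMO of partner A at -8.2 eV at B3LYP-D3(BJ)/def2-SVP and the LUMO of partner A at -1.5 eV at B3LYP-D3(BJ)/def2-SVP. Partner B offers the HOMO of partner B at -7.1 eV at B3LYP-D3(BJ)/def2-SVP and the LUMO of partner B at 0.9 eV at B3LYP-D3(BJ)/def2-SVP. The gap from the HOMO of partner B to the LUMO of partner A at B3LYP-D3(BJ)/def2-SVP, 5.6 eV, is smaller than the gap from the HOMO of partner A to the LUMO of partner B at B3LYP-D3(BJ)/def2-SVP, 9.1 eV. At the saddle point, partner A has taken up 0.11 e of charge at the transition state, and partner B has given up 0.11 e of charge at the transition state.

The energies remain. What follows is enthalpy at M06-2X/def2-TZVP on geometries from B3LYP-D3(BJ)/def2-SVP in the gas phase, with each barrier counted from the complex of the two partners, wherever nothing else is named. For the whole step the calculation assigns a -55.1 kcal/mol reaction energy in enthalpy between the minima at the two ends of the path at M06-2X/def2-TZVP//B3LYP-D3(BJ)/def2-SVP in the gas phase. What does reaching the saddle point cost each partner? The electronic distortion energy of partner A at B3LYP-D3(BJ)/def2-SVP in the gas phase, 22.0 kcal/mol, is larger than that of partner B, 8.3 kcal/mol. The 22.0 kcal/mol of electronic energy to distort partner A, the 8.3 kcal/mol of electronic energy to distort partner B and the electronic interaction energy of -16.9 kcal/mol between them add up to the barrier of 13.4 kcal/mol in electronic energy above the separated molecules at B3LYP-D3(BJ)/def2-SVP in the gas phase. The step faces a 27.7 kcal/mol barrier in enthalpy above the complex of the two partners at M06-2X/def2-TZVP//B3LYP-D3(BJ)/def2-SVP in the gas phase. The blind forecast of 26.0 kcal/mol for the barrier in enthalpy above the complex of the two partners at M06-2X/def2-TZVP//B3LYP-D3(BJ)/def2-SVP in the gas phase proved 1.7 kcal/mol too low, which counts as a hit.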